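`C/N=C/O[CH2:6][CH2:3][OH:5]`

The reactant carries two neighbouring carbons, C6 and C3. C6 bears an ether oxygen that links it to the carbon of a carbon-nitrogen double bond, and C3 bears the hydroxyl oxygen O5 with its hydrogen H5. Each of the two carbons also carries hydrogens, among them H6 on C6 and H3 on C3. The step as drawn is `C/N=C/O[CH2:6][CH2:3][OH:5]>>C/N=C/O[CH2:6][CH:3]=[O:5].[H][H]`. H6-H5 and C6-H3 form, while C6-H6, C3-H3 and O5-H5 break, and C3-O5 rises to a double bond. At the transition state the reacting atoms form a ring of six atoms.

From the structures one would expect H6 to leave C6 as a hydride-like atom and H5 to leave O5 as a proton-like atom. The forecaster reasoned that C6 would then be electron poor, and that C3 would push H3 across to C6. The forecaster argued that this shift would become favorable only once C6 had lost H6. It expected O5-H5 to stretch first, and it expected H3 to cross only once the hydrogen molecule was largely assembled. The single transition state should lie roughly midway, and the path should run in two stages through that one saddle. The forecaster reasoned that two strong bonds would have to break against weak early compensation, and it reasoned from this to a figure for the barrier.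

To follow the energy along the path, note that energies are given in electronic energy at B3LYP-D3(BJ)/def2-SVP in the gas phase, unless something else is named, and a barrier is counted from the minimum at the reactant end of the path. Likewise, the bond orders are of Wiberg's kind, in the IAO basis and the charges are IAO charges. Look at H6 and H5: 28% into the stretch of the path in which the bonds change, the electronic energy at B3LYP-D3(BJ)/def2-SVP in the gas phase stands at 82.4 kcal/mol above the minimum at the reactant end of the path; H6-H5 is 0.99 Å long (bond order 0.45), C6-H3 is 1.92 Å long (0.06), C6-H6 is 1.85 Å long (0.39), C3-H3 is 1.13 Å long (0.83), O5-H5 is 1.33 Å long (0.45).

Where does the transition state lie? The transition state lies at 46% of the stretch of the path in which the bonds change. The blind forecast that the transition state would be central holds: judged by how far the bond changes have come at the transition state, 57% on average (under 40% early, over 60% late), the transition state is central; the per cent of the stretch says where it lies on the way, which is another measure. The height of this saddle point is a barrier in electronic energy above the minimum at the reactant end of the path at ωB97M-V/def2-TZVP//B3LYP-D3(BJ)/def2-SVP in the gas phase that comes to 96.5 kcal/mol. Beside it stands a barrier in electronic energy above the minimum at the reactant end of the path at B3LYP-D3(BJ)/def2-SVP in the gas phase that comes to 89.8 kcal/mol. The blind forecast of 90.0 kcal/mol for the barrier in electronic energy above the minimum at the reactant end of the path at B3LYP-D3(BJ)/def2-SVP in the gas phase was 0.2 kcal/mol too high, which counts as a hit.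

Do O5-H5 and C3-H3 change together or one after the other? The blind forecast that O5-H5 would change before C3-H3 along the path holds: along the path C3-H3 lags behind O5-H5. O5-H5 reaches half of its change at 28% of the stretch of the path in which the bonds change, and C3-H3 reaches half of its change at 66% of that stretch. In how many stages does the path run? The blind forecast that the path would run in two stages does not hold: the path runs in one stage.

The atoms to look at now are H3, C3 and C6: 48% into the stretch of the path in which the bonds change, the electronic energy at B3LYP-D3(BJ)/def2-SVP in the gas phase stands at 89.7 kcal/mol above the minimum at the reactant end of the path; H6-H5 is 0.83 Å long (bond order 0.78), C6-H3 is 1.75 Å long (0.19), C6-H6 is 2.14 Å long (0.12), C3-H3 is 1.18 Å long (0.69), O5-H5 is 1.63 Å long (0.17). At 48% of that stretch the path is not yet at its end: the energy there lies 67.7 kcal/mol above the minimum at the product end of the path. The path as a whole carries a reaction energy of 22.0 kcal/mol in electronic energy between the minima at the two ends of the path at B3LYP-D3(BJ)/def2-SVP in the gas phase.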